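A: Take a first glance at nothing but the drawing: `COC(=O)[C@:7]12C[C@](C)(CO)[C@H:8]([CH:1]=[N:6]1)[N:2]=[N:4]2>>COC(=O)[C:7]1=[N:6][CH:1]=[CH:8][C@@](C)(CO)C1.[N:2]#[N:4]`. The forecaster thought at once of the driving force.
B: Driving force for what? Say what happens.
A: The step drawn here, read from left to right, is a retro-Diels-Alder loss of dinitrogen from the bicyclic adduct of an azine and an alkene.
B: Read me the atoms.
A: C7 carries the ester group and is bonded to N6 and N4. C8 carries one hydrogen and is bonded to C1 and N2. The N2-N4 link bridges C7 and C8, and C1-N6 is drawn double.
B: And what has to change?
A: C7-N4 and N2-C8 break. N2 and N4 leave as dinitrogen. C7-N6 rises to a double bond, C8-C1 rises to a double bond, N2-N4 rises to a triple bond, and C1-N6 drops to a single bond.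
B: What did the forecaster see behind that driving force?
A: The forecaster reasoned that dinitrogen would be an excellent leaving fragment. It reasoned that the product ring would gain conjugation across N6, C1 and C8, and that the ester group would extend it through C7.
B: Where did that put the transition state?
A: The forecaster argued that so much released energy should pull the transition state toward the reactant side. It concluded that the transition state would be early, with both bonds stretched beyond a single bond and short of separation.
B: Would the two bonds stretch alike?
A: The forecaster expected them to differ, with C7-N4 the longer of the two at the transition state. It reasoned that loosening C7-N4 would leave partial positive or radical character on C7, and that the lone pair on N6 and the ester group should stabilise it. It thought that C8 would have only the neighbouring C1-N6 double bond for that job, and that N2-C8 should stay the shorter bond.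
B: And the height of the climb, with all that energy to release?
A: The forecaster argued that a barrier should persist despite the favourable energy balance. It pictured the bicyclic framework passing through a partly delocalised, uneven geometry, which would cost energy.
B: Then to the calculation. What are its energies counted against?
A: What follows is electronic energy at B3LYP-D3(BJ)/def2-TZVP on geometries from B3LYP-D3(BJ)/def2-SVP in the gas phase wherever nothing else is named, with each barrier counted from the reactant at its lowest located minimum.
B: What does the whole step release?
A: For the whole step the calculation has a -40.7 kcal/mol reaction energy in electronic energy between the separate, relaxed molecules of the two sides at B3LYP-D3(BJ)/def2-TZVP//B3LYP-D3(BJ)/def2-SVP in the gas phase.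
B: Does a continuum medium touch the barrier?
A: Take the two media in turn. Going from the gas phase to the SMD (solvation model based on density) continuum model of acetonitrile at B3LYP-D3(BJ)/def2-SVP, in electronic energy, raises the barrier, counted from the reactant at its lowest located minimum, by 1.9 kcal/mol. Going from the gas phase to the SMD (solvation model based on density) continuum model of toluene at B3LYP-D3(BJ)/def2-SVP, in electronic energy, moves the barrier, counted from the reactant at its lowest located minimum, by 0.9 kcal/mol, which counts as about the same.
B: And the barrier itself, across the methods?
A: The barrier in electronic energy above the reactant at its lowest located minimum in the gas phase, always with the saddle point and the minima on both sides as optimised at B3LYP-D3(BJ)/def2-SVP, comes to 5.2 kcal/mol at B3LYP-D3(BJ)/def2-SVP, 5.3 kcal/mol at B3LYP/6-31G(d), 5.2 kcal/mol at B3LYP-D3(BJ)/6-31G(d), 10.3 kcal/mol at ωB97X-D/def2-SVP and 4.9 kcal/mol at B3LYP-D3(BJ)/def2-TZVP. The blind forecast of 28.0 kcal/mol for the barrier in electronic energy above the reactant at its lowest located minimum at B3LYP-D3(BJ)/def2-TZVP//B3LYP-D3(BJ)/def2-SVP in the gas phase was 23.1 kcal/mol too high.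
B: Now the geometry. How far has C7-N4 stretched?
A: The optimised structures have a C7-N4 distance of 1.53 Å at the reactant end of the path and then a C7-N4 distance of 1.85 Å at the transition state. The forecast of 2.25 Å for C7-N4 was 0.40 Å too long.
B: And N2-C8?
A: The same two points have an N2-C8 distance of 1.51 Å at the reactant end of the path and then an N2-C8 distance of 1.74 Å at the transition state. The forecast of 2.05 Å for N2-C8 was 0.31 Å too long.
B: Lengths leave the bonding open. What do the bond orders give?
A: The charges are IAO charges and the bond orders are of Wiberg's kind, in the IAO basis, at B3LYP-D3(BJ)/def2-SVP. The calculation has C7-N4 with a bond order of 0.55 at the transition state and N2-C8 with a bond order of 0.65.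
B: And the other bonds of the rearranging ring?
A: The same structure has C7-N6 with a bond order of 1.26, N4-N2 with a bond order of 2.31 and C8-C1 with a bond order of 1.19. Beside them stands C1-N6 with a bond order of 1.59.
B: Does the path pause anywhere?
A: Along the path the bonds change in one stage. Its transition state comes with a synchronicity of 0.87 at the transition state.
B: How far have the breaking bonds come at that point?
A: C7-N4 stands at 39% of its change in bond order at the transition state, and N2-C8 stands at 30% of its change in bond order. On average the two breaking bonds stand at 35% of their change in bond order. The blind forecast that the transition state would be early holds: the transition state is early.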